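`FC(F)(F)[CH2:7]/[CH:9]=[CH:10]\[CH:4]=[CH:6]/[CH:5]=[CH2:2]>>FC(F)(F)/[CH:7]=[CH:9]/[CH:10]=[CH:4]\[CH:6]=[CH:5]/[CH3:2]`

`NC(=O)[CH2:7]/[CH:9]=[CH:10]\[CH:4]=[CH:6]/[CH:5]=[CH2:2]>>NC(=O)/[CH:7]=[CH:9]/[CH:10]=[CH:4]\[CH:6]=[CH:5]/[CH3:2]`

Each of the two reactions drawn here, read from left to right, is a [1,7]-sigmatropic hydrogen shift.

The single change between the two structures lies on C7: in the trifluoromethyl member this atom carries a carbon bearing three fluorine atoms, and in the carbamoyl member a carbon joined to an oxygen by a double bond and to a nitrogen by a single bond. Every other atom of the drawing is common to both. Each reactant is an open chain of seven carbon atoms, running C7, C9, C10, C4, C6, C5, C2, with a methylene end at C2 and three conjugated double bonds: C9-C10, C4-C6 and C5-C2. C7 is the saturated end of the chain and holds H7. In both reactions the H7-C7 bond breaks and the H7-C2 bond forms, so H7 passes from one end of the chain to the other. C9-C10, C4-C6 and C5-C2 each drop to a single bond, and C7-C9, C10-C4 and C6-C5 each rise to a double bond. The varied group stands directly on C7, an atom that loses its bond to H7. Each product is an open-chain triene with a methyl group at C2 and the varied group on the doubly bonded C7.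

Each structure is the one optimised in the gas phase, and the solvent model is laid on it by a single point; the barriers are told in electronic energy, all of them at B3LYP-D3(BJ)/def2-SVP; gaps of 1.0 kcal/mol or less are left uncalled; the zero of both barriers is the reactant at its lowest located minimum. In the gas phase the barrier is 21.2 kcal/mol for the trifluoromethyl member and 18.9 kcal/mol for the carbamoyl member; between the two lies a gap of 2.3 kcal/mol, the carbamoyl member being the lower. The barriers in a conductor-like polarizable continuum model of acetonitrile are 22.4 kcal/mol for the trifluoromethyl member and 18.7 kcal/mol for the carbamoyl member, a gap of 3.7 kcal/mol with the carbamoyl member as the lower. The change from the gas phase to the conductor-like model of acetonitrile moves the trifluoromethyl member's barrier by +1.2 kcal/mol and the carbamoyl member's by -0.2 kcal/mol: the gap (the carbamoyl member's barrier less the trifluoromethyl member's) goes from -2.3 kcal/mol to -3.7 kcal/mol and so moves by 1.4 kcal/mol. For the 164 pairs counted in this class, which 66 reactions make up, the same change of medium moves a barrier by 0.5 kcal/mol in the median and a pair's gap by 0.1 kcal/mol, sizes without sign; eight of ten gaps move by 0.5 kcal/mol or less; of the 102 pairs whose gap is called in the gas phase, the order is kept in the conductor-like model of acetonitrile by 95, turned round by none and too close to call for 7; the count holds this pair too. Should a further pair of this class come up, what the gap is in the gas phase serves as the estimate in the conductor-like model of acetonitrile, and 0.5 kcal/mol is what eight of ten keep within; the barriers themselves move at least twice as far: 0.5 kcal/mol in the median against 0.1 kcal/mol; what is counted is how the change of medium carries through a pair, not the error of the continuum model. Here the gap moves by 1.4 kcal/mol and so lies beyond the 0.5 kcal/mol that eight of ten keep; the order of the two holds, with the carbamoyl member the lower in the gas phase as in the conductor-like model of acetonitrile.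

How often such an estimate holds was counted on some computed cases of the class; for further cases it may hold less often.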